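The forecaster looked at `Cc1cccc(C)c1N1C(=O)CN(C[C:8]#[CH:9])C1=S.C1CCC([N:1]=[N+:3]=[N-:2])CC1>>Cc1cccc(C)c1N1C(=O)CN(C[c:8]2[cH:9][n:2][n:3][n:1]2C2CCCCC2)C1=S` and thought the alkyne was essentially unactivated. Read left to right, the step is a cycloaddition of an azide to a terminal alkyne that gives the 1,5-triazole. In the drawing, a methylene group links C8 to a ring nitrogen of the substrate, and C9 carries the terminal hydrogen. In the cyclohexyl azide, N1 bears the cyclohexane ring and N2 is the far end of the azide. Two bonds form, C9-N2 and C8-N1. The product carries a five-membered triazole ring on that methylene group, with the cyclohexyl group on a ring nitrogen. The forecaster saw the drawings, the bonds that change, the method and what was asked, but no number.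

The forecaster reasoned that the methylene group would insulate the alkyne from the ring carbonyl and thiocarbonyl groups. It thought only a mild inductive pull from the ring nitrogen would remain. The forecaster judged the cyclohexyl azide to be a plain alkyl azide with no strong electronic bias. The barrier should then sit close to those of simple alkyl azides with propargyl-type alkynes. The forecaster argued that the azide would have to bend and the alkyne would have to distort before bonding repaid the cost. Counting from the bound partners should add a small amount, since they would lie below the isolated molecules. Contact between the secondary cyclohexyl group and the propargylic methylene should add a bit more.

The forecaster pictured a transition state early in bond formation and mildly asynchronous. The forecaster expected C8-N1 to be the longer new bond, since it would join two substituted atoms and bring their substituents into contact. The bond from N2 to the unencumbered C9 should be somewhat shorter.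

Coordinates and energies rest on OrbMol v2, a neural network potential. The potential was fitted to ωB97M-V with def2-TZVPD. Energies and geometries both include a correction from a small network taught on similar steps at the potential's target DFT level. Values are gas-phase electronic energy, measured from the two partners' complex. In the calculation the two partners face an activation barrier of 23.7 kcal/mol. The blind forecast of 22.0 kcal/mol for the barrier proved 1.7 kcal/mol too low. The step as a whole carries a -72.0 kcal/mol reaction energy between the minima at either end. The product has C9-N2 measuring 1.35 Å at the path's product end and C8-N1 at 1.35 Å at the path's product end. The start is one located arrangement of the partners, in one conformer, which need not be the lowest.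

Now the saddle point itself. The charges and the Wiberg bond orders were taken from GFN2-xTB. The two new bonds appear as C9-N2 with a bond order of 0.29 at the saddle and C8-N1 with a bond order of 0.27. The alkyne shows C9-C8 with a bond order of 2.57. The azide shows N1-N3 with a bond order of 1.47 and N3-N2 with a bond order of 2.08.

That leaves the lengths of the two new bonds. The optimised structure shows a C9-N2 distance of 2.13 Å at the saddle point. The guess of 2.07 Å for C9-N2 was 0.06 Å too short. The other new bond stands as C8-N1 at 2.11 Å at the saddle point. The forecast of 2.17 Å for C8-N1 ended up 0.06 Å too long.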